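`C[CH:6](N)O.C[N:1]=[N+:9]=[CH-:8]`

The ring of atoms in which the bonds change has five members at the saddle point: C6, C8, N9, N1 and H6. The reaction as drawn is `C[CH:6](N)O.C[N:1]=[N+:9]=[CH-:8]>>C[NH:1]/[N:9]=[CH:8]\[C:6](C)(N)O`. A class here gathers steps in which the same bonds change; in this step a carbon-carbon bond forms, a hydrogen-nitrogen bond forms, a carbon-hydrogen bond breaks and a nitrogen-nitrogen double bond becomes a single bond; its fellow members are steps that start from two molecules, from a public data set, recomputed here. The sorting looks at the changing bonds and at which of them share an atom, at nothing beyond in the molecules; the members hold up to 9 non-hydrogen atoms.

What does each molecule bring to that ring? The molecule with the hydroxyl group brings C6, a carbon that bears a methyl group, an amino group, a hydroxyl group and the hydrogen H6. The other molecule is an open chain of three reacting atoms. N1 bears a methyl group and a double bond to N9. N9 bears a formal positive charge and a second double bond, to C8. C8 bears one hydrogen and a formal negative charge.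

Which bonds change between these atoms? C6-H6 breaks, N1-H6 forms and C6-C8 forms, all in the same step. N1-N9 drops to a single bond.

What is new in the product? The formal charges of the chain are gone. C6 bears C8 in place of H6, and the new carbon-carbon bond joins the two molecules into one open chain. N1 bears its methyl group, the former H6 and the single bond to N9.

One level throughout, B3LYP-D3(BJ)/def2-SVP, gas phase, geometries and harmonic frequencies included; in this class two molecules meet at the saddle point; each barrier is taken from the separated molecules. Zero-point energy is what a molecule's vibrations keep at absolute zero; a barrier takes in its change from starting point to saddle point. A correction of -2.1 kcal/mol leads from this step's barrier of 40.0 kcal/mol in electronic energy to 37.9 kcal/mol with zero-point energy. 36 steps of the class are counted: their median correction is -1.1 kcal/mol, and four of five run from -2.0 kcal/mol to -0.4 kcal/mol; this step's correction lies under that range. For a further step of the class: its electronic barrier less 1.1 kcal/mol, margin 0.9 kcal/mol: enough in at least four of five counted steps. 40.0 kcal/mol less 1.1 kcal/mol leaves 38.9 kcal/mol; computed: 37.9 kcal/mol; the gap, 1.0 kcal/mol, lies outside the margin.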